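Exam question: what happens along the path of the step `Fc1ccccc1[C@@H:3]1[CH:6]=[CH:9][O:1]1>>Fc1ccccc1/[CH:3]=[CH:6]/[CH:9]=[O:1]`, how high is its barrier, and where does its transition state lie?

Answer: the one bond that has to be broken is O1-C3, the ring bond from the oxygen to the carbon that carries the fluorophenyl group. Every other pair of atoms bonded on the right is already bonded on the left. Three bonds change their order as drawn. C6-C3 rises to a double bond. O1-C9 rises to a double bond. C9-C6 drops to a single bond.

The reactant `Fc1ccccc1[C@@H:3]1[CH:6]=[CH:9][O:1]1` holds a four-membered ring with one oxygen and three carbons. In that ring the double bond lies between C6 and C9; on the right of the reaction it lies between C3 and C6, with a second one between C9 and O1. In the product `[O:1]=[CH:9]/[CH:6]=[CH:3]/c1ccccc1F`, O1, C9, C6 and C3 make up an open chain, with O1 as the oxygen of an aldehyde group and the fluorophenyl group on C3. The fluorine stands on the benzene ring, and none of its bonds is among those that change.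

The step drawn here, read from left to right, is a four-electron ring opening of a 2H-oxete.

What the drawings leave open is the energy of this change and the course of O1-C3 along the path. The level is B3LYP-D3(BJ)/def2-SVP in the gas phase and the energies are given in electronic energy, unless something else is named; a barrier is counted from the minimum at the reactant end of the path. Bond orders are Wiberg bond orders in the IAO basis.

The bond to look at is O1-C3: at 3% of the stretch of the path in which the bonds change the electronic energy at B3LYP-D3(BJ)/def2-SVP in the gas phase is 6.4 kcal/mol above the minimum at the reactant end of the path, with O1-C3 at 1.60 Å (bond order 0.84).

In how many stages do O1-C3 and the other three bonds change? Along the path the bonds change in one stage.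

At what point of the stretch does the change of O1-C3 reach its midpoint? O1-C3 reaches half of its change at 55% of the stretch of the path in which the bonds change.

How high is the barrier of this step? The calculation gives a barrier of 17.3 kcal/mol in electronic energy above the minimum at the reactant end of the path at B3LYP-D3(BJ)/def2-SVP in the gas phase. Beside it stands a barrier of 21.4 kcal/mol in electronic energy above the minimum at the reactant end of the path at ωB97M-V/def2-TZVP//B3LYP-D3(BJ)/def2-SVP in the gas phase.

Where does the transition state lie? The transition state comes at 52% of the stretch of the path in which the bonds change, and judged by how far the bond changes have come, the transition state is central.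

The atoms to look at there are O1 and C3: at 52% of the stretch of the path in which the bonds change the electronic energy at B3LYP-D3(BJ)/def2-SVP in the gas phase is 17.3 kcal/mol above the minimum at the reactant end of the path, with O1-C3 at 1.96 Å (bond order 0.51).

The point at 52% of that stretch is not the path's end: its energy stands 52.0 kcal/mol above the minimum at the product end of the path. The step has a -34.7 kcal/mol reaction energy in electronic energy between the minima at the two ends of the path at B3LYP-D3(BJ)/def2-SVP in the gas phase.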